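A forecaster handed these two structures would look straight at the ester group on the quaternary ring carbon. The step as drawn is `CO[C:4](=O)[C@@:5]1(C)[CH:9]=[CH:8][C:3](c2ccccc2Cl)=[CH:6]1>>CO[C:4](=O)[C@H:6]1[C:5](C)=[CH:9][CH:8]=[C:3]1c1ccccc1Cl`.

In the reactant C5 carries the methyl group and the ester carbon C4, while C3 carries the chlorophenyl ring. The ring of the reactant has five carbon atoms, and so does the ring of the product. In the product C4 stands on C6, and C5 keeps its methyl group. C4-C5 breaks and C4-C6 forms.

The step drawn here, read from left to right, is a [1,5]-sigmatropic shift of an acyl group around a cyclopentadiene ring.

How easy should this move be? The forecaster reasoned that an ester group should be a better migrator than a plain alkyl group, because its electrophilic carbonyl carbon and its pi system could interact with the diene terminus. It expected a barrier well below that of a methyl shift, and it guessed a single figure for it.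

Which way should the transition state lean? The product should be somewhat more stable than the reactant, with the methyl group on a trisubstituted alkene carbon. The forecaster reasoned that this would push the transition state toward the reactant side. It expected the breaking bond to be shorter than the forming one.

What should the geometry look like? The forecaster pictured a bridged arrangement with C4 spanning C5 and C6. It guessed a length for each partial bond and put the forming one a little longer. The forecaster judged that this gap between the two lengths made the transition state early rather than central.

How high is the climb? Unless something else is named, an energy here is a free energy (harmonic, 1 M) at ωB97M-V/def2-TZVP on geometries from B3LYP-D3(BJ)/def2-SVP in the gas phase, and a barrier is counted from the minimum at the reactant end of the path. In the calculation the climb comes out as a barrier of 28.1 kcal/mol in free energy (harmonic, 1 M) above the minimum at the reactant end of the path at ωB97M-V/def2-TZVP//B3LYP-D3(BJ)/def2-SVP in the gas phase. The blind forecast of 27.0 kcal/mol for the barrier in free energy (harmonic, 1 M) above the minimum at the reactant end of the path at ωB97M-V/def2-TZVP//B3LYP-D3(BJ)/def2-SVP in the gas phase lies 1.1 kcal/mol under the calculated value and counts as a hit.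

How long are the two partial bonds? The optimised reactant has a C4-C5 distance of 1.54 Å at the reactant end of the path. Next comes a C4-C5 distance of 1.86 Å at the transition state. The forecast of 2.10 Å for C4-C5 is 0.24 Å longer than the calculated value.

The bond being made is C4-C6, which ends with a C4-C6 distance of 1.52 Å at the product end of the path. On the way there lies a C4-C6 distance of 1.84 Å at the transition state. The forecast of 2.25 Å for C4-C6 is 0.41 Å longer than the calculated value. C4-C6 at the transition state, 1.84 Å, and C4-C5, 1.86 Å, are about the same.

What do the electrons do meanwhile? Charges are IAO charges and bond orders are Wiberg bond orders in the IAO basis, at B3LYP-D3(BJ)/def2-SVP. The two bonds at C4 show a C4-C6 bond order of 0.46 at the transition state and a C4-C5 bond order of 0.45. Around the ring stand a C5-C9 bond order of 1.28 and a C3-C8 bond order of 1.35. Beside them stand a C6-C3 bond order of 1.30 and a C8-C9 bond order of 1.49.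

And the charges on the two ring atoms that C4 moves between? On the ring side the charge runs from -0.01 e on C5 at the reactant end of the path to 0.02 e on C5 at the transition state. The neighbouring atom shows -0.14 e on C6 at the reactant end of the path and -0.14 e on C6 at the transition state.

What remains is the shape of the path and how far each bond has come at its summit. The path runs in one stage. Along the path C4-C5 and C4-C6 change together. In the calculation C4-C5 stands at 51% of its change in bond order at the transition state. Its partner gives the second figure: C4-C6 stands at 48% of its change in bond order. C4-C5 and C4-C6 are about equally far along at the transition state. Counting both, on average the two forming and breaking bonds stand at 49% of their change in bond order at the transition state. The blind forecast that the transition state would be early does not hold: this is a central transition state.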